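I start with the structures as drawn: `C[N:6]=[N+:5]=[N-:7].COC(=O)O[CH:2]=[CH2:8]>>COC(=O)O[C@H:2]1[N:7]=[N:5][N:6](C)[CH2:8]1`. C2 carries one hydrogen and the oxygen of the carbonate group. C8 is a methylene end. On the azide, N6 carries the methyl group, N5 in the middle has the formal positive charge, and the terminal N7 has the formal negative charge. Two bonds form: N6-C8 and N7-C2. A ring closes through C2, N7, N5, N6 and C8. C8-C2 drops to a single bond, and N6-N5 drops to a single bond.

As drawn, from left to right, this step is a 1,3-dipolar cycloaddition of an azide to an alkene.

At the saddle point the reacting atoms form a ring of five atoms. The saddle point and the minima on both sides were optimised at B3LYP-D3(BJ)/def2-SVP. Every other level I take up is a single point on those structures. So I have two questions. How high is the barrier at each level? How large is the reaction energy at each level?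

The setting, unless another is named: electronic energy, B3LYP-D3(BJ)/def2-SVP, the gas phase, with a barrier measured from the separated molecules. I begin at the geometry's own level. The calculation gives a 14.6 kcal/mol barrier at B3LYP-D3(BJ)/def2-SVP in the gas phase, in electronic energy, above the separated molecules. For the two sides I have a reaction energy of -29.0 kcal/mol at B3LYP-D3(BJ)/def2-SVP in the gas phase, in electronic energy, between the separate, relaxed molecules of the two sides.

Now I turn to B3LYP/6-31G(d). The saddle point comes out with a 21.1 kcal/mol barrier at B3LYP/6-31G(d)//B3LYP-D3(BJ)/def2-SVP in the gas phase, in electronic energy, above the separated molecules. I note the shift: going from B3LYP-D3(BJ)/def2-SVP to B3LYP/6-31G(d)//B3LYP-D3(BJ)/def2-SVP, in electronic energy in the gas phase, raises the barrier, counted from the separated molecules, by 6.5 kcal/mol. The two sides now give a reaction energy of -24.2 kcal/mol at B3LYP/6-31G(d)//B3LYP-D3(BJ)/def2-SVP in the gas phase, in electronic energy, between the separate, relaxed molecules of the two sides.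

I keep that basis set and change to a second functional. This step has a 16.7 kcal/mol barrier at M06-2X/6-31G(d)//B3LYP-D3(BJ)/def2-SVP in the gas phase, in electronic energy, above the separated molecules. The shift is next: going from B3LYP-D3(BJ)/def2-SVP to M06-2X/6-31G(d)//B3LYP-D3(BJ)/def2-SVP, in electronic energy in the gas phase, raises the barrier, counted from the separated molecules, by 2.1 kcal/mol. On the two sides I find a reaction energy of -36.8 kcal/mol at M06-2X/6-31G(d)//B3LYP-D3(BJ)/def2-SVP in the gas phase, in electronic energy, between the separate, relaxed molecules of the two sides.

I keep that functional and take the next basis set. Now I read an 18.7 kcal/mol barrier at M06-2X/6-311+G(d,p)//B3LYP-D3(BJ)/def2-SVP in the gas phase, in electronic energy, above the separated molecules. Again the shift: going from B3LYP-D3(BJ)/def2-SVP to M06-2X/6-311+G(d,p)//B3LYP-D3(BJ)/def2-SVP, in electronic energy in the gas phase, raises the barrier, counted from the separated molecules, by 4.1 kcal/mol. The ring product stands at a reaction energy of -32.8 kcal/mol at M06-2X/6-311+G(d,p)//B3LYP-D3(BJ)/def2-SVP in the gas phase, in electronic energy, between the separate, relaxed molecules of the two sides.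

One level remains, ωB97X-D/def2-SVP. The saddle point has an 18.8 kcal/mol barrier at ωB97X-D/def2-SVP//B3LYP-D3(BJ)/def2-SVP in the gas phase, in electronic energy, above the separated molecules. I write down the shift: going from B3LYP-D3(BJ)/def2-SVP to ωB97X-D/def2-SVP//B3LYP-D3(BJ)/def2-SVP, in electronic energy in the gas phase, raises the barrier, counted from the separated molecules, by 4.2 kcal/mol. The step closes with a reaction energy of -35.2 kcal/mol at ωB97X-D/def2-SVP//B3LYP-D3(BJ)/def2-SVP in the gas phase, in electronic energy, between the separate, relaxed molecules of the two sides.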